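Exam question: in `C[C:3](C)(C)[NH:9][N:2]=[C:1]=O>>C[C:3](C)(C)[N:2]1[C:1](=O)[NH:9]1`, which atoms do the new bonds N9-C1 and C3-N2 join, which atoms does the lost bond C3-N9 separate, and what sits at each of them?

The steps of its class are taken from two public data sets and computed anew: those in which the same pattern of bonds between the same elements forms, breaks and changes in order.

The reactant is an isocyanate whose nitrogen, N2, is bonded to a second nitrogen, N9. N9 carries one hydrogen and a tert-butyl group, attached through the group's central carbon C3, which bears three methyl groups and no hydrogen. N2 carries no hydrogen and is joined by a double bond to C1. C1 holds a double bond to oxygen and has no further substituent. Reactant and product are isomers: no atom enters or leaves, and neither molecule carries a formal charge as drawn.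

C3-N9 breaks, which takes the tert-butyl group off N9. C3-N2 forms, which places that group on N2 through the same carbon, C3. N9-C1 forms and joins the nitrogen that has lost the group to the isocyanate carbon. N2-C1 drops to a single bond. The bond between the two nitrogens stands as a single bond on both sides of the arrow, and the oxygen, the three methyl groups and the hydrogen on N9 are carried through as drawn. At the saddle point the reacting atoms form a ring of four atoms: C3, N9, C1 and N2.

The product is a diaziridinone, with a new three-membered ring of N2, N9 and C1, in which C1 is a carbonyl carbon, N2 bears the tert-butyl group and N9 bears the hydrogen.

Geometries from B3LYP-D3(BJ)/def2-SVP; on them electronic energies in the gas phase, barriers from the minimum at the reactant end of the path. This step's barrier reads 89.7 kcal/mol at M06-2X/def2-TZVP and 86.9 kcal/mol at ωB97M-V/def2-TZVP, a move by -2.8 kcal/mol. The class's own record, 101 steps computed alike: a median move of -0.8 kcal/mol, eight of ten from -1.9 kcal/mol to +0.4 kcal/mol: this step lies under the lower end of that span. For a next step of this class computed alike: add the class's median to the barrier at M06-2X/def2-TZVP and allow for 1.2 kcal/mol: in eight of ten or more of these steps the sum lay that near the barrier at ωB97M-V/def2-TZVP. This step's own sum, 88.9 kcal/mol, misses its barrier at ωB97M-V/def2-TZVP by 2.0 kcal/mol: more than the allowance; taken as it is, the barrier at M06-2X/def2-TZVP misses that at ωB97M-V/def2-TZVP by 2.8 kcal/mol; this step is one of the 101 steps counted.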